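`O=[N+]([O-])c1ccc([N:5]=[N+:4]=[N-:7])cc1.C[C:3]#[C:8]Br>>C[c:3]1[n:5](-c2ccc([N+](=O)[O-])cc2)[n:4][n:7][c:8]1Br`

`CC(C)(C)[N:5]=[N+:4]=[N-:7].C[C:3]#[C:8]Br>>CC(C)(C)[n:5]1[n:4][n:7][c:8](Br)[c:3]1C`

The two reactions drawn here belong to one class: read from left to right, each is a 1,3-dipolar cycloaddition of an azide to an alkyne.

The single change between the two structures is the group on N5: the 4-nitrophenyl member carries a benzene ring with a nitro group opposite the point of attachment, and the tert-butyl member carries a quaternary carbon with three methyl groups. In each member the azide is a chain of three nitrogen atoms: N5 bears the varied group, N4 in the centre has a formal positive charge, and the terminal N7 has a formal negative charge. The alkyne is the same molecule in both members. Its triple bond joins C3, which bears a methyl group, to C8, which bears a bromine atom.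

Two new bonds form in each member: N5-C3 and N7-C8. The drawing shows no bond breaking; the atoms of the azide chain stay linked, and C3 and C8 stay linked as neighbours in the new ring. The varied group is attached directly to N5, a reacting atom that gains a bond to C3. In the 4-nitrophenyl member, the nitro group stands further off, on the opposite side of the benzene ring.

Each product is a triazole, a five-membered aromatic ring of N5, N4, N7, C8 and C3. It keeps the varied group on N5, the methyl group on C3 and the bromine atom on C8.

No structure is optimised anew in the solvent model: the geometries are the gas-phase ones; gaps of 1.0 kcal/mol or less are left uncalled; electronic energy and the level B3LYP-D3(BJ)/def2-SVP apply to every barrier here; either member's barrier starts from the separated molecules.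

In the gas phase, the 4-nitrophenyl member has a barrier of 16.0 kcal/mol and the tert-butyl member one of 17.6 kcal/mol, a gap of 1.6 kcal/mol with the 4-nitrophenyl member as the lower.

The barriers in a conductor-like polarizable continuum model of toluene are 16.7 kcal/mol for the 4-nitrophenyl member and 18.2 kcal/mol for the tert-butyl member: the 4-nitrophenyl member has the lower barrier, by 1.5 kcal/mol.

The change from the gas phase to the conductor-like model of toluene moves the 4-nitrophenyl member's barrier by +0.7 kcal/mol and the tert-butyl member's by +0.6 kcal/mol; with its sign, as the tert-butyl member's barrier less the 4-nitrophenyl member's, the gap reads +1.6 kcal/mol and then +1.5 kcal/mol: a move of 0.1 kcal/mol.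

Among 420 counted pairs that 327 reactions of the class form, the sizes of the moves have these medians: 1.2 kcal/mol for a barrier, 0.2 kcal/mol for a gap; for eight of ten gaps the move is 0.5 kcal/mol or less; of the 226 pairs whose gap is called in the gas phase, the order in the conductor-like model of toluene is the same in 201, the reverse in none and too close to call in 25; the count takes in this pair too.

As for a further pair of this class, what the gap is in the gas phase serves as the estimate in the conductor-like model of toluene, and eight of ten stay within 0.5 kcal/mol of that; the barriers themselves move at least twice as far: 1.2 kcal/mol in the median against 0.2 kcal/mol; these numbers leave aside how near the continuum model comes to the truth.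

Worked on this pair: a move of 0.1 kcal/mol, within the allowance of 0.5 kcal/mol; the order of the two holds, with the 4-nitrophenyl member the lower in the gas phase as in the conductor-like model of toluene.

How often such an estimate holds was counted on some computed cases of the class; for further cases it may hold less often.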